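Let us begin with what sits around the reacting atoms in `[SH-:9].CC(C)C[S@@+:6](C)[CH3:8]>>[SH:9][CH3:8].CC(C)C[S:6]C`. On the left, S6 carries a formal positive charge and three carbon groups: an isobutyl group, a plain methyl group and the methyl carbon C8. C8 itself bears three hydrogens and S6, and nothing else. Facing it stands S9, a sulfur with one hydrogen and a formal negative charge. On the right, S9 is the sulfur of a neutral thiol that carries C8, and S6 is a neutral sulfide that keeps its isobutyl group and its other methyl group. The bonds to watch are two: S9-C8 forms and C8-S6 breaks. An anion and a cation go in, and two neutral molecules come out.

As drawn, from left to right, this step is a bimolecular nucleophilic substitution at an onium salt by an anion.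

Before we touch any number, let us hear what a forecaster made of these structures. The forecaster reasoned that a neutral sulfide leaving a positive sulfur should be among the best leaving groups for a methyl carbon. It reasoned that the barrier should be set mainly by the cost of partly desolvating the anion and by bond reorganization between the two soft sulfur atoms. The forecaster judged that the carbon-sulfur bond gained should be about as strong as the one lost. It reasoned that the Coulombic collapse of the ion pair should dominate the net change, and that the lost ionic solvation should weaken that drive. The forecaster expected a clearly downhill step.

Let us fix our convention before any energy goes up. The setting, unless another is named: electronic energy, ωB97M-V/def2-TZVP//B3LYP-D3(BJ)/ma-def2-SVP (with p functions on hydrogen), a conductor-like polarizable continuum model of acetonitrile, with a barrier measured from the separated molecules; the geometries were optimised in that medium too.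

How high is the saddle point between the two sulfur atoms? We start from the bare electronic energy, where the calculation finds a barrier that comes to 17.3 kcal/mol above the separated molecules, in electronic energy at ωB97M-V/def2-TZVP//B3LYP-D3(BJ)/ma-def2-SVP (with p functions on hydrogen) in a conductor-like polarizable continuum model of acetonitrile. Concerning that climb, the blind forecast of 8.0 kcal/mol for the barrier in electronic energy above the separated molecules at ωB97M-V/def2-TZVP//B3LYP-D3(BJ)/ma-def2-SVP (with p functions on hydrogen) in a conductor-like polarizable continuum model of acetonitrile came out 9.3 kcal/mol too low.

Now we walk through the other kinds of energy for the same saddle point, with the separated molecules as our zero. Zero-point energy is the first line we write, with a barrier that comes to 17.0 kcal/mol above the separated molecules, in electronic energy with zero-point energy at ωB97M-V/def2-TZVP//B3LYP-D3(BJ)/ma-def2-SVP (with p functions on hydrogen) in a conductor-like polarizable continuum model of acetonitrile. Enthalpy goes underneath it, with a barrier that comes to 17.0 kcal/mol above the separated molecules, in enthalpy at ωB97M-V/def2-TZVP//B3LYP-D3(BJ)/ma-def2-SVP (with p functions on hydrogen) in a conductor-like polarizable continuum model of acetonitrile. Free energy is the next line on the board, and there we have a barrier that comes to 24.4 kcal/mol above the separated molecules, in free energy (harmonic, 1 atm) at ωB97M-V/def2-TZVP//B3LYP-D3(BJ)/ma-def2-SVP (with p functions on hydrogen) in a conductor-like polarizable continuum model of acetonitrile. The treatment of low modes after Grimme gives each vibration an entropy between that of a harmonic oscillator and that of a free rotor, the closer to the rotor the softer the vibration, while zero-point energy and enthalpy stay harmonic. That treatment puts on the board a barrier that comes to 25.1 kcal/mol above the separated molecules, in free energy (low modes after Grimme, 1 atm) at ωB97M-V/def2-TZVP//B3LYP-D3(BJ)/ma-def2-SVP (with p functions on hydrogen) in a conductor-like polarizable continuum model of acetonitrile. The final switch is the standard state, and for the harmonic treatment we write a barrier that comes to 22.5 kcal/mol above the separated molecules, in free energy (harmonic, 1 M) at ωB97M-V/def2-TZVP//B3LYP-D3(BJ)/ma-def2-SVP (with p functions on hydrogen) in a conductor-like polarizable continuum model of acetonitrile. The low-mode treatment at that standard state gives a barrier that comes to 23.2 kcal/mol above the separated molecules, in free energy (low modes after Grimme, 1 M) at ωB97M-V/def2-TZVP//B3LYP-D3(BJ)/ma-def2-SVP (with p functions on hydrogen) in a conductor-like polarizable continuum model of acetonitrile.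

Now let us ask from where we count. Every barrier up to this point starts from the separated molecules. From the complex that the two partners form, in electronic energy again, the calculation gives a barrier that comes to 23.7 kcal/mol above the complex of the two partners, in electronic energy at ωB97M-V/def2-TZVP//B3LYP-D3(BJ)/ma-def2-SVP (with p functions on hydrogen) in a conductor-like polarizable continuum model of acetonitrile. Keeping that zero, the free energy line carries a barrier that comes to 23.1 kcal/mol above the complex of the two partners, in free energy (low modes after Grimme, 1 M) at ωB97M-V/def2-TZVP//B3LYP-D3(BJ)/ma-def2-SVP (with p functions on hydrogen) in a conductor-like polarizable continuum model of acetonitrile.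

Last, we turn to where the step leads. The step closes with a -16.1 kcal/mol reaction energy between the minima at the two ends of the path, in electronic energy at ωB97M-V/def2-TZVP//B3LYP-D3(BJ)/ma-def2-SVP (with p functions on hydrogen) in a conductor-like polarizable continuum model of acetonitrile. It also carries a -14.3 kcal/mol reaction energy between the minima at the two ends of the path, in electronic energy at B3LYP-D3(BJ)/ma-def2-SVP (with p functions on hydrogen) in a conductor-like polarizable continuum model of acetonitrile. Next comes a -21.0 kcal/mol reaction energy between the separate, relaxed molecules of the two sides, in electronic energy at ωB97M-V/def2-TZVP//B3LYP-D3(BJ)/ma-def2-SVP (with p functions on hydrogen) in a conductor-like polarizable continuum model of acetonitrile. The blind forecast of -35.0 kcal/mol for the reaction energy in electronic energy between the separate, relaxed molecules of the two sides at ωB97M-V/def2-TZVP//B3LYP-D3(BJ)/ma-def2-SVP (with p functions on hydrogen) in a conductor-like polarizable continuum model of acetonitrile came out 14.0 kcal/mol too low.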